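The question is how high the barrier of `c1cn(Cc2cn(nn2)Cc2ccc(cc2)OC)c2[n:5]cncc12.[CH3:9][Br:7]>>c1c2cnc[n+:5](c2n(c1)Cc1cn(nn1)Cc1ccc(OC)cc1)[CH3:9].[Br-:7]` stands and how long the two changing bonds are at the saddle point.

The forecaster could see the structures and was told that N5-C9 forms and C9-Br7 breaks; it could see no number of the calculation. As drawn, the step is a substitution of halide by a pyridine-type ring nitrogen. The substrate holds a six-membered ring fused to a five-membered ring. N5 stands in the former and bears no substituent. In the product N5 bears the methyl carbon C9 and a formal positive charge, and Br7 is bromide.

The forecaster reasoned that two neutral partners would give a cation and an anion. It expected that separation of charge to raise the barrier and to make the transition state late. The forecaster judged that N5 would be a moderate nucleophile close to a simple pyridine. It reasoned that the second ring nitrogen would weaken N5 and that the adjacent pyrrole-type nitrogen would partly compensate. The forecaster expected only a limited cost from the methylene-triazole arm near N5 since the methyl group would be small. It argued that the triazole ring and nearby hydrogens could hold the departing bromide through weak contacts. It thought that the extended ring system could spread positive charge. Bromide was thought to be a good leaving group. The forecaster concluded with one figure for the barrier. It reasoned that a late transition state would stretch C9-Br7 beyond its normal length. It expected N5-C9 to be still longer than its final length.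

Energies are gas-phase free energy (Grimme's treatment of low modes, 298 K, 1 atm), measured from the complex of the two partners, if nothing else is said. A neural network potential named OrbMol v2 produced both energies and geometries.

The calculation arrives at a 34.2 kcal/mol barrier; the blind guess of 26.0 kcal/mol for the barrier came out 8.2 kcal/mol too low. One initial conformer stands behind the barrier.

Now the geometry of the saddle point, which has N5-C9-Br7 at 178° in the transition structure. N5-C9 is the new bond. The product has an N5-C9 length of 1.48 Å in the path's last minimum. The optimised transition state has an N5-C9 separation of 1.95 Å at the saddle point; the forecast of 2.00 Å for N5-C9 was 0.05 Å too long.

GFN2-xTB provided both the charges and the Wiberg bond orders. On that scale the saddle point carries N5-C9 with a bond order of 0.38 at the saddle and C9-Br7 with a bond order of 0.55. As for the two partners, the substrate has given up charge at the transition state, and the bromomethane has taken up charge at the saddle point.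

The bond that breaks is C9-Br7. The reactant shows C9-Br7 of length 1.94 Å at the start of the path. The saddle point shows C9-Br7 measuring 2.48 Å at the saddle point, and the guess of 2.48 Å for C9-Br7 turned out right to the printed digit. The potential was trained to match ωB97M-V/def2-TZVPD.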